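In `CO[C:9]([O:1][CH2:4][C:7](Cl)=[CH2:2])=[CH2:8]` the oxygen O1 links two unsaturated fragments. On one side stands C9, which also bears a methoxy group and is doubly bonded to the terminal methylene carbon C8. On the other side stands the methylene carbon C4, attached to C7, and C7 carries a chlorine atom and a double bond to the terminal methylene carbon C2. The chain C8, C9, O1, C4, C7, C2 thus holds six atoms with a double bond at either end. In the product `CO[C:9](=[O:1])[CH2:8][CH2:2][C:7](Cl)=[CH2:4]` the two termini are joined and the oxygen is released from its allylic carbon. C8-C2 forms and O1-C4 breaks. C9-O1 rises to a double bond, giving the carbonyl of a methyl ester, and C4-C7 rises to a double bond, so that the chlorine now sits on a new terminal alkene. C8-C9 drops to a single bond, and C7-C2 drops to a single bond. At the saddle point the reacting atoms form a ring of six atoms, and the optimised structure has it as a chair. The saddle point and the minima on both sides of it were optimised at B3LYP-D3(BJ)/def2-SVP; every other level enters as a single point on those structures. How high is the barrier for this reorganisation, how much energy is set free, and by how much does each number differ once another level evaluates the same structures? For all energies below, the level is B3LYP-D3(BJ)/def2-SVP in the gas phase and the energies are given in electronic energy, unless something else is named; a barrier is counted from the reactant at its lowest located minimum. The calculation finds a 21.3 kcal/mol barrier in electronic energy above the reactant at its lowest located minimum at B3LYP-D3(BJ)/def2-SVP in the gas phase. The accompanying change from ketene acetal to ester comes out as a -37.0 kcal/mol reaction energy in electronic energy between the separate, relaxed molecules of the two sides at B3LYP-D3(BJ)/def2-SVP in the gas phase. The next level to consult yields a 19.0 kcal/mol barrier in electronic energy above the reactant at its lowest located minimum at B3LYP-D3(BJ)/6-31G(d)//B3LYP-D3(BJ)/def2-SVP in the gas phase. In terms of the difference, going from B3LYP-D3(BJ)/def2-SVP to B3LYP-D3(BJ)/6-31G(d)//B3LYP-D3(BJ)/def2-SVP, in electronic energy in the gas phase, lowers the barrier, counted from the reactant at its lowest located minimum, by 2.3 kcal/mol. For the two sides of the reaction the single points give a -38.1 kcal/mol reaction energy in electronic energy between the separate, relaxed molecules of the two sides at B3LYP-D3(BJ)/6-31G(d)//B3LYP-D3(BJ)/def2-SVP in the gas phase. The remaining level returns a 25.7 kcal/mol barrier in electronic energy above the reactant at its lowest located minimum at ωB97X-D/def2-TZVP//B3LYP-D3(BJ)/def2-SVP in the gas phase, along with a -38.4 kcal/mol reaction energy in electronic energy between the separate, relaxed molecules of the two sides at ωB97X-D/def2-TZVP//B3LYP-D3(BJ)/def2-SVP in the gas phase. Set against the geometry's own level, going from B3LYP-D3(BJ)/def2-SVP to ωB97X-D/def2-TZVP//B3LYP-D3(BJ)/def2-SVP, in electronic energy in the gas phase, raises the barrier, counted from the reactant at its lowest located minimum, by 4.4 kcal/mol.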